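How high is the barrier of the step `C(CC(c1c(OC[CH:3]=[CH2:4])[c:8]c(F)cc1O[C@H]1[C@@H]([C@H]([C@@H]([C@H](O1)CO)O)O)O)=O)c1ccc2ccccc2c1>>[C@H]1(Oc2c(C(CCc3cc4ccccc4cc3)=O)c3[c:8]([C@H:3]([CH2:4])CO3)c(F)c2)[C@H](O)[C@@H](O)[C@H](O)[C@H](O1)CO`, and how far apart are C3 and C8 in the transition structure?

C8, the ring carbon drawn with an open valence, has two ring neighbours: the carbon bearing fluorine and the carbon bearing the allyl ether oxygen. C3 is the internal alkene carbon of that allyl group, bonded to the ether methylene, and C4 is its terminal methylene. The ketone sits on the ring carbon next to the ether carbon, and the sugar oxygen sits on the carbon beyond it. One bond forms, C3-C8, and C4-C3 turns into a single bond. In the product the open valence is drawn on C4. The product also has a new five-membered ring that holds the ether oxygen. The drawing shows a closure of a five-membered ring by an aryl radical at an allyl group.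

The forecaster reasoned that the in-plane odd electron made the aryl radical very reactive. It reasoned that the new sigma bond would outweigh the pi bond lost. The forecaster expected the fluorine next to C8 to help the attack on the alkene. The forecaster argued that the short tether would bend angles in the closure and would be the main cost. It reasoned that freezing the allyl rotations would add an entropy penalty to the free energy. The forecaster expected an early transition state with a long C3-C8 distance, and it reasoned that the tight tether would limit that length.

The optimised transition state has C3-C8 at 2.37 Å at the transition state and a C4-C3 distance of 1.34 Å at the saddle point. The forecast of 2.33 Å for C3-C8 ended up 0.04 Å too short. For the alkene bond, the computation yields C4-C3 of length 1.32 Å at the reactant end and a C4-C3 distance of 1.49 Å at the end of the path. The product has C3-C8 of length 1.52 Å at the end of the path.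

Now the energies. Values are gas-phase free energy (low modes treated after Grimme, 1 atm and 298 K), counted from the starting minimum. The neural network potential OrbMol v2 yielded both geometries and energies. The calculation yields a barrier of 2.6 kcal/mol. The blind guess of 6.5 kcal/mol for the barrier came out 3.9 kcal/mol too high. The step as a whole has a reaction energy that comes to -36.2 kcal/mol between the two end minima. The barrier comes from a single starting conformer. The potential was fitted to ωB97M-V/def2-TZVPD.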